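We begin at the reactant end of the path, where both molecules are whole and the new bonds exist only as marks on our board. The reaction as drawn is `COC(=O)[C:7]#[N+:5][N-:3]C.CCC[C:8]#[C:2]C>>CCC[c:8]1[n:3](C)[n:5][c:7](C(=O)OC)[c:2]1C`.

Let us read the left-hand side atom by atom. In `C[N-:3][N+:5]#[C:7]C(=O)OC` three atoms form a chain: C7, N5 and N3. C7 is joined to N5 by a triple bond and bears the ester group. N5 carries the formal positive charge. N3 is joined to N5 by a single bond, carries the formal negative charge and bears a methyl group. In `C[C:2]#[C:8]CCC` the triple bond runs between C2 and C8. C2 bears a methyl group, and C8 bears a propyl chain. The alkyne has two different ends, and so does the chain of three atoms, and the labels tell us which end meets which: C7 meets C2, and N3 meets C8.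

On the right-hand side stands `CCC[c:8]1[c:2](C)[c:7](C(=O)OC)[n:5][n:3]1C`, which holds a five-membered ring. Walking round it, we meet C8, N3, N5, C7, C2 and then C8 again. Each atom keeps its group: the methyl on N3, the ester group on C7, the methyl on C2 and the propyl chain on C8. The formal charges are gone from the drawing. Two bonds form, C7-C2 and N3-C8, and the drawing shows no bond that breaks.

The step drawn here, read from left to right, is a 1,3-dipolar cycloaddition of a nitrile imine to an alkyne.

We fix our conventions now: energies are given in electronic energy at B3LYP-D3(BJ)/def2-SVP in the gas phase, unless something else is named, and a barrier is counted from the complex of the two partners. Bond orders are Wiberg bond orders in the IAO basis.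

Where does the transition state lie? 20% of the stretch of the path in which the bonds change lies before the transition state.

Along the path we follow C7 and C2, which share one forming bond, and N3 and C8, which share the other. At 20% of the stretch of the path in which the bonds change the electronic energy at B3LYP-D3(BJ)/def2-SVP in the gas phase is 13.8 kcal/mol above the complex of the two partners, with C7-C2 at 2.33 Å (bond order 0.22), N3-C8 at 2.46 Å (0.16).

How high is the transition state? The climb comes out as a 13.8 kcal/mol barrier at B3LYP-D3(BJ)/def2-SVP in the gas phase, in electronic energy, above the complex of the two partners. Beside it stands a 14.9 kcal/mol barrier at ωB97M-V/def2-TZVP//B3LYP-D3(BJ)/def2-SVP in the gas phase, in electronic energy, above the complex of the two partners.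

How far have the two forming bonds come at the transition state? At the transition state the two forming bonds stand, on average, at 15% of their change in bond order; under 40% counts as early and over 60% as late, so it is early; the per cent of the stretch measures something else, the place on the way. The path runs in one stage.

Then we look again at C7-C2 and N3-C8. At 74% of the stretch of the path in which the bonds change the electronic energy at B3LYP-D3(BJ)/def2-SVP in the gas phase is 38.9 kcal/mol below the complex of the two partners, with C7-C2 at 1.57 Å (bond order 1.05), N3-C8 at 1.84 Å (0.84). The point at 74% of that stretch is not the path's end: its energy stands 64.9 kcal/mol above the minimum at the product end of the path. The step as a whole carries a reaction energy of -103.8 kcal/mol at B3LYP-D3(BJ)/def2-SVP in the gas phase, in electronic energy, between the minima at the two ends of the path.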